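`[Ni:2](<-[C:5]1N(c2c(C)cc(C)cc2C)CCN1c1c(C)cc(cc1C)C)([CH2:4][CH2:1]c1c(CNC(c2c(C)cccc2)=O)c(ccc1)F)[Cl:3]`

The organic partner is an arylethyl chain held on Ni2 through its end carbon C4. The neighbouring carbon C1 carries H1, a further hydrogen and a benzene ring. That ring bears a fluorine atom and, between the fluorine and the carbon joined to C1, a methylene arm that leads through an amide nitrogen to a carbonyl group and on to a methyl-substituted benzene ring. The whole step reads as follows: `[Ni:2](<-[C:5]1N(c2c(C)cc(C)cc2C)CCN1c1c(C)cc(cc1C)C)([CH2:4][CH2:1]c1c(CNC(c2c(C)cccc2)=O)c(ccc1)F)[Cl:3]>>[NiH:2]<-1(<-[C:5]2N(CCN2c2c(cc(cc2C)C)C)c2c(C)cc(cc2C)C)(<-[CH2:4]=[CH:1]1c1c(c(ccc1)F)CNC(=O)c1ccccc1C)[Cl:3]`. The drawing shows a beta-hydride elimination at nickel. Arrows in the drawing mark atoms through which ligands lend electrons to the metal, and neighbouring carbons with arrows are held side-on as one unit. A neural network potential named OrbMol v2 produced both geometries and energies. The starting structure names the other partners of the metal beside the chain. In the starting complex Ni2 bears a dimesityl imidazolidinylidene carbene and chloride. Both stay on the metal through the end structure. As the drawing has it, Ni2-H1 forms while C1-H1 breaks; C1 joins Ni2 as part of the bound alkene. The amide arm and the further hydrogen on C1 stay in place in both structures. It is not drawn, but at the start H1 and C1 are already held by Ni2, an agostic contact. This leaves questions open in the drawing. How are the atoms arranged on Ni2? On Ni2, C4 lies opposite C5 at the start and the former H1 opposite Cl3 at the end; rearranged forms were left out. How firmly is H1 shared between C1 and Ni2 before the step, and how far must it travel? Before the step C1-H1 stands at 1.23 Å, and before the step the angle C1-H1-Ni2 measures 96°. Before the step Ni2-C1 comes to 2.11 Å. Ni2-H1 is 1.60 Å before the step, 1.45 Å at the saddle and 1.44 Å after the step. What of the bond that H1 leaves? The saddle-point length of C1-H1 is left out, as the method fixes it less well. How does the carbon chain answer as H1 departs? Before the step C4-C1 is 1.48 Å, at the transition state 1.40 Å, after the step 1.36 Å. How does C4 sit on the metal meanwhile? Ni2-C4 is 1.88 Å before the step and 2.00 Å in the transition structure. Do the carbene and the chloride feel the change? Ni2-C5 moves from 1.95 Å before the step to 1.90 Å in the transition structure and to 1.85 Å after the step. Before the step Ni2-Cl3 is 2.18 Å, at the saddle point 2.23 Å, after the step 2.26 Å. What remains is the energy. OrbMol v2 imitates ωB97M-V/def2-TZVPD; a small network taught at this level on like steps corrected the electronic energies. Which spin state applies throughout? All three points were computed with paired spins, as a singlet. What does the passage over the saddle point cost? Barriers count from the starting minimum, as gas-phase electronic energy. The forward step has a 2.4 kcal/mol barrier. One initial conformer stands behind the barrier. Where does the step end on that scale? End minus start comes to 0.6 kcal/mol, and the two count as level. How firmly can this picture be held? One barrier of the step, forward or back, is near the error of the method. Zero-point energy is not part of the electronic energies, and a hydrogen moves in this step. What then of the way back? The reverse barrier stays below one kcal/mol once zero-point energy is added. The account stops there. This is one step of the cycle, from a complex taken as already formed.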